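Notes to self on the step `C#C[C@@H](C)[CH2:5][C:9]#[N:7]>>C#C[C@@H](C)[CH2:5][N+:7]#[C-:9]`. Start with what is drawn. C5 is a methylene carbon. On one side it carries the cyano group, attached through C9, with N7 at the outer end of the triple bond. On the other side it is bonded to a stereogenic carbon that bears a methyl group and a terminal alkyne. Neither of those two groups is bonded directly to C9 or N7. In the product `[C-:9]#[N+:7][CH2:5][C@H](C)C#C` the same two-atom unit hangs on C5 through N7, with a formal positive charge on N7 and a formal negative charge on C9. Two bonds change: C5-C9 breaks and C5-N7 forms. The three reacting atoms make a three-membered ring at the transition state.

What would one expect from the drawing alone? The forecaster reasoned that the methyl group and the alkyne do not conjugate with the migrating unit, so that they should act as bystanders. It pictured C5 bridging both ends of the triple bond, which would stay intact while only the point of attachment moved. The forecaster reasoned that the new bond would start to form while the old one was still holding, so the two changes should run coupled and the path should have no intermediate. The forecaster judged that the bridging arrangement would keep the transition state central. For the height, the forecaster argued that a strong carbon-carbon single bond would have to give way in a three-centre arrangement with no conjugation to help, and it expected the climb to be costly on that account.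

Now walk the path from the nitrile end. Two conventions for these notes: unless something else is named, an energy here is an electronic energy at B3LYP-D3(BJ)/def2-SVP in the gas phase, and a barrier is counted from the minimum at the reactant end of the path. Also, by bond order is meant the Wiberg bond order in the IAO basis, by charge the IAO charge.

The thing to watch on the way up is where C5 stands relative to the two ends of the cyano unit. The calculation gives a point on the reactant side of the top: 24% into the stretch of the path in which the bonds change, the electronic energy at B3LYP-D3(BJ)/def2-SVP in the gas phase stands at 58.0 kcal/mol above the minimum at the reactant end of the path; C5-N7 is 2.04 Å long (bond order 0.22), C5-C9 is 1.66 Å long (0.80).

Next, where does the top itself lie? According to the calculation, the transition state comes at 43% of the stretch of the path in which the bonds change. On that question, the blind forecast that the transition state would be central holds: judged by how far the bond changes have come, the transition state is central.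

Then look at the two distances from C5 again, just on the other side of the top. There, 49% into the stretch of the path in which the bonds change, the electronic energy at B3LYP-D3(BJ)/def2-SVP in the gas phase stands at 63.2 kcal/mol above the minimum at the reactant end of the path; C5-N7 is 1.80 Å long (bond order 0.52), C5-C9 is 1.85 Å long (0.46).

How are the two bond changes placed on the path? In the calculation C5-C9 reaches half of its change at 43% of the stretch of the path in which the bonds change, and C5-N7 reaches half of its change at 49% of that stretch. On the sequence: the blind forecast that the two bonds would change together along the path comes close, but the numbers lean slightly against a strict reading of it: they put the breaking of C5-C9 a little ahead of the forming of C5-N7, though not by enough on every measure for a firm call. On the form of the path as a whole: the forecast that the path would run in one stage holds: along the path the bonds change in one stage.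

Last question, how high is it? For the path followed above the calculation gives a barrier of 63.8 kcal/mol in electronic energy above the minimum at the reactant end of the path at B3LYP-D3(BJ)/def2-SVP in the gas phase. A single-point energy on the same geometries gives a barrier of 58.6 kcal/mol in electronic energy above the minimum at the reactant end of the path at ωB97M-V/def2-TZVP//B3LYP-D3(BJ)/def2-SVP in the gas phase. On the height: the blind forecast of 60.0 kcal/mol for the barrier in electronic energy above the minimum at the reactant end of the path at B3LYP-D3(BJ)/def2-SVP in the gas phase came out 3.8 kcal/mol too low.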